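`CC(N)[NH:5][C:6](=O)[C:3](C)(C)C`

A: Start with the ring in which the bonds change. It has four atoms: C3, H5, N5 and C6. In the reactant `CC(N)[NH:5][C:6](=O)[C:3](C)(C)C` three of its sides are bonds already. H5 sits on N5, N5 is bonded to the carbonyl carbon C6, and C6 carries the quaternary carbon C3 with its three methyl groups. The fourth side, from C3 to H5, is open.

B: And the products?

A: They are `C[CH:3](C)C` and `CC(N)[N:5]=[C:6]=O`. Read against the reactant, C3-H5 forms, N5-H5 breaks and C3-C6 breaks. N5-C6 is drawn single in the amide and double in the isocyanate, so it rises to a double bond. The whole change is `CC(N)[NH:5][C:6](=O)[C:3](C)(C)C>>C[CH:3](C)C.CC(N)[N:5]=[C:6]=O`.

B: So one hydrogen crosses the ring and one carbon-carbon bond is cut, and two molecules leave where there was one. What do you want to know from the path?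

A: Three things. How high is the top? Where along the path does the top lie? And is there any resting place on the way, or does it all happen in one pass?

B: Take the last one now. Is there an intermediate?

A: In the calculation the path has a single stage.

B: Then we walk it. State your conventions, please, so that I know what I am hearing.

A: For the energies, the level is B3LYP-D3(BJ)/def2-SVP in the gas phase and the energies are given in electronic energy, unless something else is named; a barrier is counted from the minimum at the reactant end of the path. For the bonds, bond orders are Wiberg bond orders in the IAO basis.

B: Go to the top. What I want to see there is where H5 stands between N5 and C3, and what is left between C3 and C6.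

A: The calculation gives this for the molecule at its summit: 37% into the stretch of the path in which the bonds change, the electronic energy at B3LYP-D3(BJ)/def2-SVP in the gas phase stands at 84.9 kcal/mol above the minimum at the reactant end of the path; C3-H5 is 1.37 Å long (bond order 0.30), N5-H5 is 1.33 Å long (0.35), C3-C6 is 2.00 Å long (0.41).

B: Is that point the transition state itself?

A: Yes, the transition state comes at 37% of the stretch of the path in which the bonds change. As a verdict on its character, judged by how far the bond changes have come, the transition state is central.

B: Do you have anything on when each bond passes the middle of its change?

A: For the hydrogen's old bond, N5-H5 reaches half of its change at 34% of the stretch of the path in which the bonds change. For the carbon-carbon bond, C3-C6 reaches half of its change at 34% of that stretch, and for the new bond, C3-H5 reaches half of its change at 42% of that stretch.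

B: Now go on toward the products. What I want to look at next is whether H5 still has any tie to N5, and how the distance between the two fragments stands.

A: Further on, the calculation finds that 75% into the stretch of the path in which the bonds change, the electronic energy at B3LYP-D3(BJ)/def2-SVP in the gas phase stands at 54.2 kcal/mol above the minimum at the reactant end of the path; C3-H5 is 1.07 Å long (bond order 0.75), N5-H5 is 1.68 Å long (0.02), C3-C6 is 2.35 Å long (0.07).

B: That leaves the height. What does the climb cost?

A: The path's own summit gives a barrier of 84.9 kcal/mol in electronic energy above the minimum at the reactant end of the path at B3LYP-D3(BJ)/def2-SVP in the gas phase.

B: And with the second functional on the same geometries?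

A: There the calculation gives a barrier of 86.9 kcal/mol in electronic energy above the minimum at the reactant end of the path at ωB97M-V/def2-TZVP//B3LYP-D3(BJ)/def2-SVP in the gas phase.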